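As drawn: `[C@H]12C[C@H](C[N:1]1C)C[C@@H](C2)OC(c1cc(cc(c1)F)F)=O.[CH3:6][Br:7]>>Fc1cc(C(O[C@H]2C[C@H]3C[N+:1]([C@H](C3)C2)([CH3:6])C)=O)cc(F)c1.[Br-:7]`. In the substrate, N1 carries a methyl group and two ring carbons, one a methylene carbon and the other a bridgehead carbon. N1 bears no hydrogen. The ester group with its difluorophenyl ring stands on a ring carbon that is not bonded to N1. In the bromomethane, C6 carries three hydrogens and Br7. Both reactants are neutral as drawn, while the product side has a positive charge on N1 and bromide as the anion. So N1-C6 forms and C6-Br7 breaks.

The drawing shows a substitution of halide by a tertiary amine.

How high is the saddle point between these two sides? And which number gets called the barrier: what kind of energy, counted from where? To pin down one convention: gas-phase electronic energy is meant, counted from the isolated molecules, save where noted. A neural network potential named OrbMol v2 supplied both geometries and energies. Here the calculation shows a barrier of 22.2 kcal/mol above the isolated molecules, in electronic energy. One initial conformer stands behind the barrier.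

Now the kind of energy. Treating low modes after Grimme means that each vibration's entropy lies between that of a harmonic oscillator and that of a free rotor, the softer the vibration the closer to the rotor, while zero-point energy and enthalpy stay harmonic. Free energy (low modes after Grimme, at 298 K and 1 atm) instead of electronic energy raises the barrier counted from the separate molecules by 13.5 kcal/mol. For this saddle point, that makes a barrier of 35.7 kcal/mol above the separate molecules, in free energy.

Next question: from where is the barrier counted? Two partners offer two answers. Back in electronic energy, the second number is a barrier of 25.0 kcal/mol above the partners' complex, in electronic energy. Counting from the two partners' complex instead of the separated molecules puts 2.8 kcal/mol on the electronic barrier. The free-energy counterpart comes out as a barrier of 28.5 kcal/mol above the two partners' complex, in free energy. The potential mimics ωB97M-V with def2-TZVPD.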